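Which bonds form and which break in these two reactions, and what does the calculation make of the climb in each?

`C/[N:12]=[N:1]/[NH:8][CH2:10][C:3]#N>>C[N:12]([C:3]#N)/[N:1]=[NH+:8]\[CH2-:10]` is the first reaction. Its list of made and unmade bonds is short. N12-C3 forms, and C10-C3 breaks. C3 is the carbon of the cyano group, C10 is the methylene carbon that holds it at the start, and N12 is the nitrogen that holds it at the end. What moves, then, is a whole cyano group, carbon and nitrogen, with the triple bond between them left alone. The reactant `C/[N:12]=[N:1]/[NH:8][CH2:10][C:3]#N` is an open chain. Read it from the left: a methyl group on N12, a double bond from N12 to N1, the nitrogen N8 with one hydrogen on it, the methylene carbon C10, and the cyano group on C10. Three nitrogen atoms stand in a row, and a fourth closes the cyano group. In the product `C[N:12]([C:3]#N)/[N:1]=[NH+:8]\[CH2-:10]` the nitrogen N12 bears both the methyl group and the cyano group. N1-N12 drops to a single bond. The double bond of the three-nitrogen row is now drawn between N1 and N8. N8 keeps its hydrogen and carries a formal positive charge. C10, a methylene group at the tip of the chain, carries a formal negative charge. Neither charge is drawn in the reactant.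

`C[O:11][C@H:4]1C[C@H:6]1CO>>C[O+:11]=[C-:4]C[CH2:6]CO` is the second reaction. One bond forms here and two break. C6-H4 forms, C4-H4 breaks, and C4-C6 breaks. The reactant `C[O:11][C@H:4]1C[C@H:6]1CO` is a cyclopropane. Its ring counts three carbon atoms. C4 bears the methoxy oxygen O11 and the hydrogen H4. C6 bears a hydroxymethyl group and a hydrogen of its own. The remaining ring member is a methylene group joined to both. H4 moves from C4 to C6, and the ring bond between those two carbons opens in the same step. O11-C4 rises to a double bond. The product `C[O+:11]=[C-:4]C[CH2:6]CO` is an open chain. C4 now holds no hydrogen; it carries a formal negative charge, and O11 next to it a formal positive one. C6 has become the middle one of three methylene groups, and the chain ends in a hydroxyl group.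

Now hold the drawings next to each other. In each, one neutral molecule drawn free of formal charges turns into one molecule with a positive atom and a negative carbon side by side. In each, something migrates along the skeleton and a carbon-carbon bond is given up. The migrating thing is a cyano group in the first reaction and a single hydrogen atom in the second. The cyano group goes from a carbon across the row of nitrogens to the nitrogen at its other tip; the hydrogen goes from one carbon to the carbon next to it. The first reaction has no ring on either side of the arrow; the second starts with a ring and ends with a chain. The first skeleton holds four nitrogens and no oxygen, the second two oxygens and no nitrogen. The positive atom is a nitrogen in the one and an oxygen in the other. Count the bonds to hydrogen as well. The open chain has six: three in the methyl group, one on N8, two on C10, and all six sit on the same atoms in the product. The cyclopropane has ten: three in the methoxy group, one on C4, two on the ring methylene, one on C6, two on the hydroxymethyl carbon, one on the hydroxyl oxygen. Nine of them stay where they are, and H4 changes its carbon.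

Set the two lists of bonds next to each other: one or more of the bonds that form or break in the second reaction end at a hydrogen atom, in the first reaction none does; both start from one molecule and end as one.

Both shifts went through the same calculation. The level is ωB97M-V/def2-TZVP on geometries from B3LYP-D3(BJ)/def2-SVP in the gas phase throughout; each barrier is counted from the minimum at the reactant end of the path. A frequency calculation at B3LYP-D3(BJ)/def2-SVP gives the zero-point and thermal terms; the temperature is 298.15 K. For the first reaction, in kcal/mol: 55.4 in electronic energy, 54.7 with zero-point energy, 54.1 as an enthalpy, 55.9 as a free energy (harmonic, 1 atm), 55.5 as a free energy (low modes after Grimme, 1 M). The barrier of the second reaction, kind by kind, in kcal/mol: 57.1 (electronic energy), 53.6 (with zero-point energy), 53.7 (enthalpy), 53.4 (free energy, harmonic, 1 atm), 53.5 (free energy, low modes after Grimme, 1 M). From 1 atm to 1 M neither free-energy barrier moves: in each reaction one species becomes one saddle point. What is left of the last step once the standard state is set aside, about -0.3 in the first reaction and about +0.1 kcal/mol in the second, is the low modes' treatment after Grimme.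

Put the cyano shift beside the hydrogen shift: the second reaction's barrier is the higher by 1.7 kcal/mol in electronic energy and the lower by 2.0 kcal/mol in free energy (low modes after Grimme, 1 M): the two have changed places. Between the chain and the cyclopropane, adding zero-point energy moves the second reaction's barrier by -3.5 and the first reaction's by -0.7 kcal/mol: the second reaction's step is the lower by 2.8 kcal/mol. Six bonds to hydrogen are drawn in the chain and ten in the cyclopropane, and above 2,500 cm-1 the first reaction has six modes in the reactant and six at the saddle point, the second ten and nine; in both the first count equals the number of bonds to hydrogen atoms. For the hydrogen shift, in which C4-H4 breaks, of the two zero-point steps the modes above 2,500 cm-1 give +0.3 in the first reaction and -4.4 kcal/mol in the second, 4.7 kcal/mol apart, the lower in the second reaction; all other modes together give -1.0 in the first and +0.9 kcal/mol in the second. Across pairs built like the cyano shift and the hydrogen shift, the zero-point step is the lower where a hydrogen is among the atoms whose bonds form or break, as in 79 of 100 pairs of this kind. In the second reaction the bond to hydrogen that is being broken has lost its stiff stretch at the saddle point: that motion has become the way over the barrier; half a quantum of a stretch near 3,000 cm-1, some 4 kcal/mol, is no longer there to be paid. Turning to the cyano shift among reactions of its own sort, the first reaction's zero-point step, -0.7 kcal/mol, lies above the last tenth of the 5,257 reactions from one molecule with no hydrogen among the atoms whose bonds form or break: median -1.9, first and last tenth -3.3 and -0.8 kcal/mol. With H4 on its way from C4 to C6, among the 830 reactions from one molecule, where a hydrogen goes from carbon to carbon, the zero-point step has a median of -3.7 and its first and last tenth at -5.2 and -2.7 kcal/mol: the second reaction's, -3.5 kcal/mol, lies between these two tenths.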